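`[c:7]1(ccc(C)cn1)[NH:5][C:2](=[O:3])[C@H:1]([CH2:6]C1CCCC1)n1cnc(c1)C(F)(F)F`

Start at the carbonyl carbon C2, which holds O3, the branched carbon C1 and the amide nitrogen N5. C1 bears an imidazole ring, joined through a ring nitrogen and carrying a trifluoromethyl group, and a cyclopentylmethyl arm that starts at C6. N5 bears H5 and the methylpyridine ring, joined at C7, the ring carbon beside the pyridine nitrogen. Here is the molecule: `[c:7]1(ccc(C)cn1)[NH:5][C:2](=[O:3])[C@H:1]([CH2:6]C1CCCC1)n1cnc(c1)C(F)(F)F`. The moving part is C2-N5, with O3 and H5 as the markers to follow. No bond forms or breaks: this is a turn about the carbon-nitrogen bond in an N-aryl amide. The forecast below came from the drawing alone, ahead of the calculation. The source of both geometries and energies is a neural network potential, OrbMol v2.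

The forecaster saw H5 on the same side as O3, which put the aryl carbon C7 opposite the oxygen and pressed it against the branched carbon C1, the less favoured cis arrangement of a secondary amide. The motion therefore had to run downhill to the usual trans form, with the pyridine ring lying almost flat beside O3. That end form, the forecaster reasoned, gained a weak contact between a ring hydrogen and the oxygen, full conjugation, and relief from the imidazolyl and cyclopentylmethyl groups on C1. The barrier came from losing the overlap between the nitrogen lone pair and the carbonyl, and the electron-poor pyridyl group already drew on that lone pair, which left less amide resonance to lose. Starting from the higher cis minimum, with some strain let go on the way up, the forecaster judged the climb to be well below that of a simple secondary amide. At the saddle the forecaster pictured N5 going pyramidal and its lone pair leaving the carbonyl, with C2-N5 stretching toward a single bond yet held fairly short by the acyl carbon and the aryl attachment.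

Now the calculation, beginning with where the markers sit. In the form it leaves H5 stands on the side of O3, and in the form it reaches C7 does. In the form it leaves the dihedral angle O3-C2-N5-H5 is about 5°, at the saddle point 68°, in the form it reaches about 180°. The torsion O3-C2-N5-C7 runs from about -155° through -62° in the transition structure to about 0°.

Barriers start from the first minimum, in gas-phase electronic energy, save where noted. The computation returns a climb of 8.0 kcal/mol in electronic energy to the saddle point. The path was traced from a single starting conformer. Its energy profile also lists 7.7 kcal/mol as the free energy of activation at 298 K (low modes treated after Grimme) and 16.1 kcal/mol in electronic energy for the reverse step. On the barrier in electronic energy the forecaster said 13.0 kcal/mol, which is 5.0 kcal/mol too high. The step ends 8.1 kcal/mol below its start in electronic energy. In free energy at 298 K, end minus start is -8.9 kcal/mol. The guess for the end minus the start in electronic energy, -5.0 kcal/mol, was 3.1 kcal/mol too high.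

Turn next to the bond itself. At the transition state C2-N5 is 1.45 Å; it is 1.38 Å in the form it leaves and 1.36 Å in the form it reaches. For the axis at the saddle point the guess was 1.44 Å, 0.01 Å too short. The total of the bond angles around N5 reads about 340° at the transition state, against 357° in the form it leaves and 360° in the form it reaches. C2-O3 is 1.19 Å in the transition structure, against 1.21 Å in the form it leaves and 1.21 Å in the form it reaches. At the saddle point H5 and C7 straddle the carbonyl plane and lean toward O3. Just one of the two ways over the top was calculated.

Other bonds join in. C7-N5 turns as well on the way. A turn about C2-C1 comes with the motion. At the transition state the torsion angle N5-C2-C1-C6 comes to -66°; it is about 15° in the form it leaves and about -120° in the form it reaches. The potential was trained to match ωB97M-V with def2-TZVPD.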